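In `C=[C:2]=[C:9](O)[CH:4]=O>>C=[CH:2][C:9](O)=[C:4]=O` the bond to be made is C2-H4 and the bond to be broken is C4-H4. A class here gathers steps in which the same bonds change; in this step a carbon-hydrogen bond forms, a carbon-hydrogen bond breaks, a carbon-carbon single bond becomes a double bond and a carbon-carbon double bond becomes a single bond; its fellow members are steps that start from one molecule, from a public data set, recomputed here. Membership goes by the changing bonds and by which of them share an atom, not by what else the molecule bears; the largest member has 8 non-hydrogen atoms. The reactant is an allene that bears a formyl group: a terminal methylene carbon is double-bonded to C2, C2 is double-bonded to C9, and C9 carries a hydroxy group and the formyl carbon C4. C2 bears no hydrogen, while C4 bears H4 and a doubly bonded oxygen. C2 and C4 are both bonded to C9 and have no bond to each other, and H4 passes from C4 to C2 across that carbon. At the saddle point H4, C2, C9 and C4 form a ring of four atoms. C9-C4 rises to a double bond, and C9-C2 drops to a single bond. The product is a ketene: C4 now bears only the oxygen and C9, each by a double bond, and C2 is a vinyl carbon that bears the former H4, with the new vinyl group standing on C9. Geometries from B3LYP-D3(BJ)/def2-SVP; on them electronic energies in the gas phase, barriers from the minimum at the reactant end of the path. -1.1 kcal/mol: by so much this step's barrier moves from M06-2X/def2-TZVP, 55.5 kcal/mol, to ωB97M-V/def2-TZVP, 54.4 kcal/mol. Among the 194 steps of its class computed alike the median move is -1.3 kcal/mol; between -1.9 kcal/mol and -0.7 kcal/mol lie eight of ten: this step lies inside that span. The barrier at M06-2X/def2-TZVP with the class's median added came within 0.6 kcal/mol of the barrier at ωB97M-V/def2-TZVP in eight of ten or more of these steps: allow for as much on a next step of the class. Taken as it is, this step's barrier at M06-2X/def2-TZVP misses the one at ωB97M-V/def2-TZVP by 1.1 kcal/mol; the sum with the median, 54.2 kcal/mol, is 0.2 kcal/mol off, within the allowance. This step is itself among the 194 steps counted.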